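`CC(C)(C)O[C@@H:4]1[CH:5]=[CH:2][CH2:1][S:9]1(=O)=O`

The tert-butoxy group sits on C4, the ring carbon bonded to both S9 and C5. The reactant is a cyclic sulfone: a five-membered ring of four carbons and one sulfur, with two oxygens on the sulfur. On the other side of S9 stands C1, a methylene carbon, and the one double bond of the ring joins C5 and C2. The whole step is `CC(C)(C)O[C@@H:4]1[CH:5]=[CH:2][CH2:1][S:9]1(=O)=O>>CC(C)(C)O/[CH:4]=[CH:5]/[CH:2]=[CH2:1].O=[S:9]=O`. The products are a diene with the ether oxygen at one end, and sulfur dioxide. Two bonds break, C4-S9 and C1-S9. C4-C5 rises to a double bond, C2-C1 rises to a double bond, and C5-C2 drops to a single bond.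

The forecaster pictured a single concerted extrusion of sulfur dioxide. It reasoned that the electronic energy should go uphill because two strong carbon-sulfur bonds would be traded for one extra carbon-carbon pi bond and a stable sulfur dioxide. It expected the oxygen lone pair on C4 to stabilise the partial positive character developing as that carbon's bond to sulfur stretches. The forecaster argued that the same oxygen would conjugate with the new diene in the product. The forecaster concluded that the ether group should trim both the barrier and the reaction energy.

The question now is how high the saddle point stands. Throughout, barriers are counted from the reactant at its lowest located minimum; unless something else is named they are given in electronic energy, in the gas phase, at ωB97M-V/def2-TZVP//B3LYP-D3(BJ)/def2-SVP. For the extrusion, the calculation finds a barrier of 23.1 kcal/mol in electronic energy above the reactant at its lowest located minimum at ωB97M-V/def2-TZVP//B3LYP-D3(BJ)/def2-SVP in the gas phase. The blind forecast of 30.0 kcal/mol for the barrier in electronic energy above the reactant at its lowest located minimum at ωB97M-V/def2-TZVP//B3LYP-D3(BJ)/def2-SVP in the gas phase was 6.9 kcal/mol too high. On the product side, with the diene and sulfur dioxide apart, the computed profile arrives at a reaction energy in electronic energy between the separate, relaxed molecules of the two sides at ωB97M-V/def2-TZVP//B3LYP-D3(BJ)/def2-SVP in the gas phase that comes to 12.0 kcal/mol. The blind forecast of 13.0 kcal/mol for the reaction energy in electronic energy between the separate, relaxed molecules of the two sides at ωB97M-V/def2-TZVP//B3LYP-D3(BJ)/def2-SVP in the gas phase was 1.0 kcal/mol too high, which counts as a hit.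

The same saddle point can be counted from another zero. Following the path back from the saddle point leads to a starting point of its own, and there the count stands at a barrier of 23.1 kcal/mol in electronic energy above the minimum at the reactant end of the path at ωB97M-V/def2-TZVP//B3LYP-D3(BJ)/def2-SVP in the gas phase.

Next comes the level of theory, with the geometries left untouched. On the geometries optimised at B3LYP-D3(BJ)/def2-SVP, the saddle point's and those of the minima on both sides, the barrier in electronic energy above the reactant at its lowest located minimum in the gas phase comes to 10.7 kcal/mol at B3LYP-D3(BJ)/def2-SVP, 12.8 kcal/mol at B3LYP-D3(BJ)/6-31G(d), 20.3 kcal/mol at M06-2X/6-31G(d), 18.0 kcal/mol at ωB97X-D/def2-SVP and 23.1 kcal/mol at ωB97M-V/def2-TZVP. Each of these numbers can be set against the one from the level on which the geometries were optimised. Beginning with the first alternative, going from B3LYP-D3(BJ)/def2-SVP to B3LYP-D3(BJ)/6-31G(d)//B3LYP-D3(BJ)/def2-SVP, in electronic energy in the gas phase, raises the barrier, counted from the reactant at its lowest located minimum, by 2.1 kcal/mol. The second alternative brings a shift of its own: going from B3LYP-D3(BJ)/def2-SVP to M06-2X/6-31G(d)//B3LYP-D3(BJ)/def2-SVP, in electronic energy in the gas phase, raises the barrier, counted from the reactant at its lowest located minimum, by 9.5 kcal/mol. For the third, going from B3LYP-D3(BJ)/def2-SVP to ωB97X-D/def2-SVP//B3LYP-D3(BJ)/def2-SVP, in electronic energy in the gas phase, raises the barrier, counted from the reactant at its lowest located minimum, by 7.3 kcal/mol.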